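Question: in the step `C[Se@@:1](=[O:3])[CH2:4][CH2:5]c1ccoc1>>C[Se:1][OH:3].c1cc([CH:5]=[CH2:4])co1`, what becomes of H5-O3, H5-C5, C4-Se1 and C5-C4, and what does the barrier of this step come to in two kinds of calculation, with what allowance on a next step of its kind?

The step drawn here, read from left to right, is a selenoxide syn elimination.

Answer: H5-O3 has to be made, H5-C5 and C4-Se1 have to be broken, and C5-C4 rises to a double bond. The reactant `C[Se@@:1](=[O:3])[CH2:4][CH2:5]c1ccoc1` is one neutral molecule. Its selenium atom, Se1, bears three partners as drawn: a methyl group, the oxygen O3 by a double bond, and the methylene carbon C4. The drawing also gives this selenium centre a defined configuration. C4 is bonded to Se1 and to C5, and it carries two hydrogens. C5 is also a methylene carbon: it carries H5, one further hydrogen and a furan ring. That ring has five atoms, four carbons and one oxygen. C5 is attached to a ring carbon that is separated from the ring oxygen by one other ring carbon. O3 and C5 are linked through Se1 and C4, so H5 is handed from carbon to oxygen within the one molecule. The right side of the reaction shows two molecules. In `C[Se:1][OH:3]` the new bond is H5-O3: selenium keeps its methyl group and now bears O3 by a single bond, and O3 bears the former H5. In `[CH2:4]=[CH:5]c1ccoc1` the new feature is the double bond C5-C4: C4 is now a terminal methylene end, and C5 bears one hydrogen and the furan ring, which is drawn unchanged.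

Counted from the reactant at its lowest located minimum: electronic energies, gas phase, geometries from B3LYP-D3(BJ)/def2-SVP throughout. At B3LYP-D3(BJ)/def2-SVP this step's barrier is 19.6 kcal/mol, at ωB97M-V/def2-TZVP 26.3 kcal/mol: a move by +6.7 kcal/mol. Eight of ten of the 57 steps of its class computed alike show a move between +6.2 kcal/mol and +8.8 kcal/mol, with a median of +7.7 kcal/mol: this step lies inside that span. A next step of this class computed alike: its barrier at B3LYP-D3(BJ)/def2-SVP plus the class's median, give or take 1.5 kcal/mol, is what to expect at ωB97M-V/def2-TZVP: it held in eight of ten or more of these steps. This step's own sum, 27.3 kcal/mol, misses its barrier at ωB97M-V/def2-TZVP by 1.0 kcal/mol: within the allowance; without the median added the miss is 6.7 kcal/mol; this step is one of the 57 steps counted.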